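Which bonds have to be made and broken, and between which labelled atoms, in `C/[N:8]=[C:3](\C)[O:1][c:6]1ccc(C2CC2)cc1>>C[N:8]([C:3](C)=[O:1])[c:6]1ccc(C2CC2)cc1`?

The step drawn here, read from left to right, is a Chapman rearrangement.

The C6-N8 bond has to form and the C6-O1 bond has to break. In the same step, O1-C3 rises to a double bond and C3-N8 drops to a single bond. One bond is therefore made and one is lost, while two others change their order.

The reactant `C/[N:8]=[C:3](\C)[O:1][c:6]1ccc(C2CC2)cc1` is an aryl imidate. Its C3 carries a methyl group, a double bond to N8 and a single bond to O1. N8 carries a methyl group in addition to its double bond to C3. O1 has two single bonds, one to C3 and one to C6. C6 belongs to a six-membered benzene ring, and the ring carbon para to C6 bears a cyclopropyl group, a three-membered ring joined through one of its carbons. The other four ring positions bear hydrogen, and both carbons ortho to C6 are unsubstituted. The four atoms whose bonds change form a chain, C6, O1, C3, N8, and the bond to be made joins the two ends of that chain. The two methyl groups, the cyclopropyl group and the other five carbons of the benzene ring appear in none of the bond changes. No atom in either structure carries a formal charge, and the two structures are isomers.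

The product `C[C:3](=[O:1])[N:8](C)[c:6]1ccc(C2CC2)cc1` is a tertiary amide. New in it are the C6-N8 bond and the double bond between C3 and O1. N8 now bears C3, C6 and its methyl group through three single bonds, C3 bears O1, N8 and its methyl group, and O1 bears C3 alone.

Both barriers count from the reactant at its lowest located minimum, at B3LYP-D3(BJ)/def2-SVP, with geometries and harmonic frequencies of that level, as an ideal gas at 298.15 K and 1 atm; in this class one molecule passes through the saddle point.

The Gibbs free energy of activation is the electronic barrier plus the changes in zero-point energy and thermal enthalpy, plus the entropy term, which is minus the temperature times the change in entropy.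

The barrier goes from 41.7 kcal/mol in electronic energy to 40.5 kcal/mol in free energy: by -1.2 kcal/mol.

127 reactions of the class are counted: their median correction is -1.0 kcal/mol, and four of five run from -1.7 kcal/mol to -0.5 kcal/mol; here it lies inside that range.

Taking 1.0 kcal/mol off the electronic barrier of each of these reactions gave the one in free energy to within 0.7 kcal/mol in at least four cases in five: the margin to keep.

What the median correction gives here, 40.7 kcal/mol, misses the computed 40.5 kcal/mol by 0.2 kcal/mol: inside the margin.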